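`C[S@:2](=[O:9])[S:6][CH2:1]c1cccc(C#N)c1`

A methyl group sits on S2, and a phenyl ring with a cyano group meta to C1 sits on C1, in the step as drawn: `C[S@:2](=[O:9])[S:6][CH2:1]c1cccc(C#N)c1>>C[S:2][OH:9].N#Cc1cccc([CH:1]=[S:6])c1`. As drawn, from left to right, this step is a syn elimination of a thiosulfinate over five centres, giving a thiocarbonyl compound and a sulfenic acid.

The left side is one molecule. S2 is a stereocentre as drawn, with three neighbours: the methyl carbon, O9 on a double bond, and S6. S6 links S2 to C1, a methylene carbon, and H1 is one of the two hydrogens on C1. O9 carries no hydrogen on this side.

The right side is two molecules. In the sulfenic acid, S2 has two neighbours, the methyl carbon and O9, and O9 carries the former H1. The drawn stereocentre at S2 is gone. In the thiocarbonyl compound, C1 carries the aryl ring and one hydrogen and is double-bonded to S6, which has no other partner.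

The one new bond is H1-O9, as H1 passes from C1 to O9. Two bonds are gone: H1-C1 and S6-S2. C1-S6 rises to a double bond, and S2-O9 drops to a single bond.

The comparison is of electronic energies in the gas phase; both levels are run on one set of geometries, from B3LYP-D3(BJ)/def2-SVP; reaction energies are differences between the separate, relaxed molecules of the two sides. At B3LYP-D3(BJ)/def2-SVP this step's reaction energy is 14.2 kcal/mol; at ωB97M-V/def2-TZVP it is 19.6 kcal/mol; the shift is +5.4 kcal/mol. In this class, with 83 steps counted, the shift has its median at +4.9 kcal/mol; +2.8 kcal/mol to +6.3 kcal/mol holds eight of ten; this step, one of those counted, lies inside that span. With a further step of this class in hand, add 4.9 kcal/mol to its reaction energy at B3LYP-D3(BJ)/def2-SVP to estimate the one at ωB97M-V/def2-TZVP, with a margin of 2.1 kcal/mol (how far that span reaches from its median); such a margin covers the move from one level to the other and says nothing of the error left at the second. Worked on this step, 14.2 kcal/mol plus 4.9 kcal/mol makes 19.1 kcal/mol; the value computed at ωB97M-V/def2-TZVP is 19.6 kcal/mol, 0.5 kcal/mol away, inside the margin.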